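What happens when this boron compound meets this aldehyde, and how high is the barrier?

Let us begin with the groups as the drawing places them, in `CO/[CH:2]=[CH:6]/[CH2:9][B:5](OC)OC.FC[CH:7]=[O:4]>>CO[C@@H:2]([CH:6]=[CH2:9])[C@H:7](CF)[O:4][B:5](OC)OC`. In the boron compound, C2 carries a methoxy group and a double bond to C6. C6 is joined to the methylene carbon C9, and C9 is joined to B5, which bears two methoxy groups. In the aldehyde, C7 carries a fluoromethyl group and a double bond to O4. Now read the product. C2 keeps its methoxy group and is joined to C7, while O4 is joined to B5. C6 and C9 make up a vinyl group on C2, and the carbon chain runs C9, C6, C2, C7, then on to the fluoromethyl carbon.

So two bonds form and one breaks: C2-C7 forms, B5-O4 forms and C9-B5 breaks. Three more bonds change their order: C6-C9 rises to a double bond, C2-C6 drops to a single bond and O4-C7 drops to a single bond. The boron atom is bonded to three atoms on both sides: C9 and two methoxy oxygens in the reactant, O4 and two methoxy oxygens in the product. C2 and C7 each carry four different groups in the product, and the drawing gives a defined configuration at both. All six changes belong to the same step. At its saddle point the reacting atoms form a ring of six atoms, a chair, running C2, C6, C9, B5, O4, C7 and back to C2.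

Each number in a solvent rests on single points at the gas-phase geometries, in electronic energy at B3LYP-D3(BJ)/def2-SVP, and is set against the gas phase; the barrier is counted from the complex of the two partners; up to 0.5 kcal/mol counts as about the same. The calculation gives a barrier of 12.9 kcal/mol in the gas phase. The fluoromethyl group on C7 and the methoxy groups on C2 and B5 stand unchanged on both sides of the step. Acetonitrile lowers the barrier by 0.9 kcal/mol in the conductor-like model and lowers it by 1.1 kcal/mol in SMD. Toluene lowers the barrier by 0.5 kcal/mol in the conductor-like model and lowers it by 0.3 kcal/mol in SMD: both count as about the same as in the gas phase. In the conductor-like model the barrier comes out about the same in acetonitrile and in toluene: 0.4 kcal/mol apart. The charges are IAO charges. The labelled atoms are C2, C6 and C9 of the chain, B5, and C7 and O4 of the aldehyde group; at them C2-C7 forms, B5-O4 forms, C9-B5 breaks, C6-C9 rises to a double bond, C2-C6 drops to a single bond and O4-C7 drops to a single bond. Signs aside, the labelled atoms bear 0.32 e less charge at the transition state than at the reactant end of the path. Of every 100 steps computed alike whose labelled atoms bear over 0.10 e less charge, signs aside, at the transition state, acetonitrile in the conductor-like model lowers the barrier in 30, leaves it about the same in 35 and raises it in 35: this step is one of the 30 with the lower barrier; in SMD acetonitrile lowers this step's barrier.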